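`NC(=O)/[CH:4]=[CH:8]/[CH:9]=[CH:7]/CCCC[CH:5]=[CH2:6]`

A: The amide group sits on C4, one end of the conjugated chain C4, C8, C9, C7. C8 and C9 stand between the two ends and carry only hydrogen. C7 carries a chain of four methylene carbons that runs to C5, and C6 is the methylene end of the double bond C5-C6. The step as drawn is `NC(=O)/[CH:4]=[CH:8]/[CH:9]=[CH:7]/CCCC[CH:5]=[CH2:6]>>NC(=O)[C@@H:4]1[CH2:6][C@@H:5]2CCCC[C@@H:7]2[CH:9]=[CH:8]1`.

B: Which bonds have to change?

A: C7-C5 and C4-C6 form, C9-C8 rises to a double bond, and C7-C9, C8-C4 and C5-C6 each drop to a single bond. One new ring holds C4, C8, C9, C7, C5 and C6. The other holds C5, C7 and the four chain carbons.

As drawn, from left to right, this step is an intramolecular Diels-Alder reaction.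

B: What would one expect from these structures alone?

A: The forecaster mistook C4 for the end that the amide group would make more electrophilic, which is in fact the far end C7, and reasoned from this that C4-C6 should change before C7-C5. It expected the tether to hold C7-C5 back. The forecaster expected a path in one stage with no intermediate. The forecaster judged that a weakly activated dienophile and a tethered diene should give a barrier typical of thermal cycloadditions. It expected a central transition state.

B: Now the calculation. On what footing do its numbers stand?

A: For the energies, what follows is electronic energy at B3LYP-D3(BJ)/def2-SVP in the gas phase, with each barrier counted from the minimum at the reactant end of the path, wherever nothing else is named. Charges are IAO charges and bond orders are Wiberg bond orders in the IAO basis.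

B: Take C7-C5 and C4-C6 at the opening of the stretch. How long are they, and at what energy?

A: 1% into the stretch of the path in which the bonds change, the electronic energy at B3LYP-D3(BJ)/def2-SVP in the gas phase stands at 9.0 kcal/mol above the minimum at the reactant end of the path; C7-C5 is 2.72 Å long (bond order 0.05), C4-C6 is 2.75 Å long (0.05).

B: Where does the transition state lie?

A: The transition state is reached at 47% of the stretch of the path in which the bonds change. The blind forecast that the transition state would be central does not hold: at the transition state the two forming bonds stand, on average, at 36% of their change in bond order; under 40% counts as early and over 60% as late, so it is early; the per cent of the stretch measures something else, the place on the way.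

B: How high is it?

A: The calculation gives a 25.3 kcal/mol barrier in electronic energy above the minimum at the reactant end of the path at ωB97M-V/def2-TZVP//B3LYP-D3(BJ)/def2-SVP in the gas phase. Beside it stands a 19.4 kcal/mol barrier in electronic energy above the minimum at the reactant end of the path at B3LYP-D3(BJ)/def2-SVP in the gas phase. The blind forecast of 25.0 kcal/mol for the barrier in electronic energy above the minimum at the reactant end of the path at B3LYP-D3(BJ)/def2-SVP in the gas phase proved 5.6 kcal/mol too high.

B: Do C7-C5 and C4-C6 change together or one after the other?

A: The blind forecast that C4-C6 would change before C7-C5 along the path does not hold: along the path C7-C5 and C4-C6 change together. At the transition state, C7-C5 and C4-C6 are about equally far along. C7-C5 reaches half of its change at 55% of the stretch of the path in which the bonds change, and C4-C6 reaches half of its change at 56% of that stretch.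

B: And the shape of the path as a whole?

A: The blind forecast that the path would run in one stage holds: the path has a single stage.

B: What do C7-C5 and C4-C6 look like past the saddle point?

A: 75% into the stretch of the path in which the bonds change, the electronic energy at B3LYP-D3(BJ)/def2-SVP in the gas phase stands at 4.1 kcal/mol above the minimum at the reactant end of the path; C7-C5 is 1.94 Å long (bond order 0.78), C4-C6 is 1.96 Å long (0.77). At 75% of that stretch the path is not yet at its end: the energy there lies 40.7 kcal/mol above the minimum at the product end of the path. The step has a reaction energy that comes to -36.6 kcal/mol in electronic energy between the minima at the two ends of the path at B3LYP-D3(BJ)/def2-SVP in the gas phase.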